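`C[N-:2][N+:5]#[C:8]C(F)(F)F.C[C:3](C=O)=[CH2:6]>>C[N:2]1[N:5]=[C:8](C(F)(F)F)[C@@:3](C)(C=O)[CH2:6]1`

`C[N-:2][N+:5]#[C:8]C(F)(F)F.C[C:3](C)=[CH2:6]>>C[N:2]1[N:5]=[C:8](C(F)(F)F)[C:3](C)(C)[CH2:6]1`

The two reactions shown share their class: either one, taken from left to right as drawn, is a 1,3-dipolar cycloaddition of a nitrile imine to an alkene.

The formyl member and the methyl member have the same nitrile imine on the left-hand side: N2 carries a methyl group and a negative formal charge, N5 a positive formal charge, and C8 a trifluoromethyl group. Its partner in each is an alkene with a double bond between C3 and the methylene carbon C6, and C3 bears a methyl group. The right-hand side of each is a single molecule, a five-membered ring of N2, N5, C8, C3 and C6. Two bonds form, C8-C3 and N2-C6. C3-C6 drops to a single bond, and C8-N5, drawn triple on the left-hand side, is drawn double on the right-hand side. The formal charges on N2 and N5 are gone, and every pair of atoms bonded on the left-hand side remains bonded on the right-hand side. The one group that is changed stands on C3: a formyl group in the formyl member, a second methyl group in the methyl member. On the left-hand side, it is attached directly to C3, an atom of the alkene double bond. On the right-hand side, it is attached to the same atom, now a ring carbon bonded to both C8 and C6.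

The reaction energies compared come from the single level B3LYP-D3(BJ)/def2-SVP, for the gas phase; a reaction energy is, for both members, the difference between the separate, relaxed molecules of the two sides, left-hand side subtracted from right-hand side; which member has the lower, that is the more negative, reaction energy is said only for differences above 1.0 kcal/mol; the four numbers rest on the structures optimised at B3LYP-D3(BJ)/def2-SVP, on which the harmonic frequencies are computed at the same level; the conditions behind a free energy are an ideal gas at 1 atm for each molecule, and 298.15 K; both reactions join two molecules into one; the entropy lost with the free motion of two molecules enters only the free energy, with a plus sign.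

In electronic energy, -64.9 kcal/mol is computed as the reaction energy of the formyl member, -69.1 kcal/mol as that of the methyl member; the difference comes to 4.2 kcal/mol, and the lower value belongs to the methyl member.

The reaction energies in free energy are -44.7 kcal/mol (the formyl member) and -49.0 kcal/mol (the methyl member), so that the methyl member lies 4.3 kcal/mol lower.

The methyl member's reaction energy less the formyl member's equals the energy of an exchange on paper, in which the methyl member's reaction runs forwards and the formyl member's backwards.

As the kind of energy changes, the formyl member's reaction energy shifts by +20.2 kcal/mol, the methyl member's by +20.1 kcal/mol; the difference was -4.2 kcal/mol and becomes -4.3 kcal/mol: a change of 0.1 kcal/mol.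

In this class, where 149 pairs of 178 reactions are counted, signs aside, the median is 19.2 kcal/mol for a reaction energy's shift and 0.4 kcal/mol for a difference's change, and 0.8 kcal/mol bounds the change in eight pairs out of ten; for the 101 pairs that can be ranked in electronic energy, the ranking in free energy is the same in 93, reversed in none and too close to call in 8; this pair was itself counted.

Looking ahead to the next pair of this class, the difference in free energy can be put equal to the one in electronic energy, a rule that is off by 0.8 kcal/mol or less eight times out of ten; of the 101 ranked pairs the ranking survives in 93; the 0.4 kcal/mol of a difference compares with 19.2 kcal/mol for a reaction energy on its own: at least double; what is measured is the change of the kind of energy, not the error of the harmonic treatment.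

This pair's own difference changes by 0.1 kcal/mol between the two settings, within the rule's 0.8 kcal/mol; the methyl member stays the lower member, in electronic energy and in free energy.

How often such an estimate holds was counted on some computed cases of the class; for further cases it may hold less often.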